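Exam question: for the step `CC(=O)[C:6](C)=[N+:2]=[N-:1].C[C:9]#[C:4]c1ccccn1>>CC(=O)[C@@:6]1(C)[N:2]=[N:1][C:4](c2ccccn2)=[C:9]1C`, which bonds change, how high is the barrier, and how far does that number differ from level to level on the same structures?

Two bonds have to be made, C6-C9 and N1-C4, and no bond has to be broken outright. C6-N2 drops to a single bond, and C9-C4, drawn triple in `C[C:9]#[C:4]c1ccccn1`, is drawn double in `CC(=O)[C@@:6]1(C)[N:2]=[N:1][C:4](c2ccccn2)=[C:9]1C`. C6 carries the acetyl group and a methyl group, C9 carries a methyl group, and C4 carries the pyridine ring. The new ring of the product holds C6, N2, N1, C4 and C9, five atoms in all.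

The step drawn here, read from left to right, is a 1,3-dipolar cycloaddition of a diazo compound to an alkyne.

The saddle point was located at B3LYP-D3(BJ)/def2-SVP in the gas phase, and the minima on both sides were optimised at that same level. At this saddle point the reacting atoms form a ring of five atoms, and the structure is s-trans: the oxygen of the non-reacting carbonyl group on C6 stands on the side of its bond to C6 away from the double bond C6-N2. Every other level here is a single point on those structures. Two questions stay open. How high is the barrier at the level of the geometry itself? And what do the other levels give for the barrier and for the reaction energy?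

The setting, unless another is named: electronic energy, B3LYP-D3(BJ)/def2-SVP, the gas phase, with a barrier measured from the separated molecules. The calculation arrives at a barrier of 13.2 kcal/mol in electronic energy above the separated molecules at B3LYP-D3(BJ)/def2-SVP in the gas phase. The step as a whole comes out with a reaction energy that comes to -50.9 kcal/mol in electronic energy between the separate, relaxed molecules of the two sides at B3LYP-D3(BJ)/def2-SVP in the gas phase.

Take next the level that keeps the functional of the geometry and changes the basis set. Its single points give a barrier of 16.8 kcal/mol in electronic energy above the separated molecules at B3LYP-D3(BJ)/def2-TZVP//B3LYP-D3(BJ)/def2-SVP in the gas phase. For the whole step they give a reaction energy that comes to -43.3 kcal/mol in electronic energy between the separate, relaxed molecules of the two sides at B3LYP-D3(BJ)/def2-TZVP//B3LYP-D3(BJ)/def2-SVP in the gas phase. In electronic energy in the gas phase, the change from B3LYP-D3(BJ)/def2-SVP to B3LYP-D3(BJ)/def2-TZVP//B3LYP-D3(BJ)/def2-SVP raises the barrier, counted from the separated molecules, by 3.6 kcal/mol.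

The remaining level changes the functional and the basis set together. Its single points yield a barrier of 16.5 kcal/mol in electronic energy above the separated molecules at M06-2X/6-311+G(d,p)//B3LYP-D3(BJ)/def2-SVP in the gas phase. The whole step there has a reaction energy that comes to -50.9 kcal/mol in electronic energy between the separate, relaxed molecules of the two sides at M06-2X/6-311+G(d,p)//B3LYP-D3(BJ)/def2-SVP in the gas phase. In electronic energy in the gas phase, the change from B3LYP-D3(BJ)/def2-SVP to M06-2X/6-311+G(d,p)//B3LYP-D3(BJ)/def2-SVP raises the barrier, counted from the separated molecules, by 3.3 kcal/mol.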